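`O=[N:4][N:7]1[CH2:5][CH2:3]1`

The substrate holds a three-membered ring made up of one nitrogen and two methylene groups. The ring carbons C5 and C3 carry hydrogen and nothing else, and the one substituent in the molecule is the nitroso group on the ring nitrogen N7, attached through N4. The step as drawn is `O=[N:4][N:7]1[CH2:5][CH2:3]1>>O=[N+:4]=[N-:7].[CH2:5]=[CH2:3]`. The step drawn here, read from left to right, is a cheletropic loss of nitrous oxide from an N-nitrosoaziridine. Throughout this discussion, by bond order is meant the Wiberg bond order in the IAO basis, by charge the IAO charge, at B3LYP-D3(BJ)/def2-SVP.

The drawing fixes what has to change. Two bonds break, C5-N7 and C3-N7, and both of them join the ring nitrogen to a methylene end. No new link appears between atoms that were apart: C5 and C3 are already bonded, as are N7 and N4, and only the drawn order of these links differs from one side to the other. C5-C3 rises to a double bond, and the two methylene ends leave as ethene. N7-N4 rises to a double bond as well, with a formal positive charge on N4 and a formal negative charge on N7 in the product.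

As drawn, the two ring bonds are of one kind, and the two carbons bear the same groups. That leaves several questions open. How long is each ring bond at the transition state? How far has each one come there, and where does that point lie between the ring and the separated fragments? What happens to the charge on N7, the atom from which both ring bonds depart? And how high is the barrier?

The optimised reactant has a C5-N7 distance of 1.44 Å at the reactant end of the path and a C3-N7 distance of 1.44 Å. The two bonds then stand at 2.02 Å for C5-N7 and 1.67 Å for C3-N7 at the transition state. How much bonding is left in each of them? The bond order of C3-N7 at the transition state, 0.65, is larger than that of C5-N7, 0.43. In terms of progress, C5-N7 stands at 55% of its change in bond order at the transition state, and C3-N7 stands at 33% of its change in bond order. At the transition state, C3-N7 is less advanced than C5-N7. The saddle point has a synchronicity of 0.74 at the transition state.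

What of the two links that stay? The fragments take shape in a bond order of 1.29 for C5-C3 at the transition state and a bond order of 1.58 for N7-N4.

The position of this point on the path comes next. The two breaking bonds have made 44% of their change in bond order on average. This is a central transition state, and the path runs in one stage.

On the question of charge, N7 carries -0.13 e on N7 at the reactant end of the path, against -0.22 e on N7 at the transition state.

That leaves the energy of the step. Barriers are counted from the minimum at the reactant end of the path; unless something else is named they are given in electronic energy, in the gas phase, at ωB97X-D/def2-TZVP//B3LYP-D3(BJ)/def2-SVP. For the climb to the saddle point, the calculation gives a barrier in electronic energy above the minimum at the reactant end of the path at ωB97X-D/def2-TZVP//B3LYP-D3(BJ)/def2-SVP in the gas phase that comes to 29.4 kcal/mol. Computed for the whole step is a reaction energy of -24.9 kcal/mol in electronic energy between the minima at the two ends of the path at ωB97X-D/def2-TZVP//B3LYP-D3(BJ)/def2-SVP in the gas phase.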